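Which groups sit on the atoms that react in `C/[CH:6]=[CH:4]/[CH:2]=[CH:7]/Cl.Fc1c(F)c(F)c(C[CH:3]=[O:5])c(F)c1F>>C[C@H:6]1[CH:4]=[CH:2][C@@H:7](Cl)[O:5][C@@H:3]1Cc1c(F)c(F)c(F)c(F)c1F`? On the chain C6, C4, C2, C7, the end atom C7 carries a chlorine atom and the other end atom C6 carries a methyl group. C3 is the aldehyde carbon, double-bonded to O5, and a methylene group links it to a pentafluorophenyl ring.

What has to change? C6-C3 forms and C7-O5 forms, and these two new bonds close a six-membered ring that holds O5. C3-O5 drops to a single bond. C6-C4 and C2-C7 each drop to a single bond, while C4-C2 rises to a double bond.

As drawn, from left to right, this step is a hetero-Diels-Alder reaction of a diene with a heterodienophile.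

How high should the climb be? The forecaster reasoned that the pentafluorophenyl ring would pull density from the carbonyl and make the aldehyde more electrophilic. The forecaster thought that the methyl group and the chlorine lone pairs would make the diene ends electron-rich. The forecaster judged that a carbonyl would still be a poor partner without a Lewis acid. The forecaster reasoned that the conjugated chlorodiene would have to twist into its reactive shape. Substitution at both diene ends was thought to add a further cost.

How much energy should the step release? The forecaster reasoned that trading one carbon-oxygen pi bond and one carbon-carbon pi bond for two sigma bonds would release energy. The forecaster thought that the strong carbonyl pi bond and the lost conjugation would make the gain smaller than in an all-carbon cycloaddition.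

What does the calculation find? The level is ωB97M-V/def2-TZVP//B3LYP-D3(BJ)/def2-SVP in the gas phase, the energies are given in electronic energy and a barrier is counted from the separated molecules, unless something else is named. The transition state computed for this step is the exo one; the endo one lies lower in energy. This step has a 25.0 kcal/mol barrier at ωB97M-V/def2-TZVP//B3LYP-D3(BJ)/def2-SVP in the gas phase, in electronic energy, above the separated molecules. The blind forecast of 27.0 kcal/mol for the barrier in electronic energy above the separated molecules at ωB97M-V/def2-TZVP//B3LYP-D3(BJ)/def2-SVP in the gas phase proved 2.0 kcal/mol too high, which counts as a hit.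

How does that number vary with the method? One set of structures, the saddle point and the minima on both sides as optimised at B3LYP-D3(BJ)/def2-SVP, gives a barrier in electronic energy above the separated molecules in the gas phase of 18.8 kcal/mol at B3LYP-D3(BJ)/def2-SVP, 21.4 kcal/mol at PBE0-D3(BJ)/def2-TZVP, 27.5 kcal/mol at ωB97X-D/def2-TZVP and 25.0 kcal/mol at ωB97M-V/def2-TZVP. Set against the level of the geometries, going from B3LYP-D3(BJ)/def2-SVP to PBE0-D3(BJ)/def2-TZVP//B3LYP-D3(BJ)/def2-SVP, in electronic energy in the gas phase, raises the barrier, counted from the separated molecules, by 2.6 kcal/mol. On the same footing, going from B3LYP-D3(BJ)/def2-SVP to ωB97X-D/def2-TZVP//B3LYP-D3(BJ)/def2-SVP, in electronic energy in the gas phase, raises the barrier, counted from the separated molecules, by 8.7 kcal/mol.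

What does a surrounding medium change? Going from the gas phase to a conductor-like polarizable continuum model of acetonitrile at B3LYP-D3(BJ)/def2-SVP, in electronic energy, raises the barrier, counted from the separated molecules, by 1.6 kcal/mol. Alongside it, going from the gas phase to the SMD (solvation model based on density) continuum model of acetonitrile at B3LYP-D3(BJ)/def2-SVP, in electronic energy, raises the barrier, counted from the separated molecules, by 1.7 kcal/mol. For the other solvent, going from the gas phase to a conductor-like polarizable continuum model of toluene at B3LYP-D3(BJ)/def2-SVP, in electronic energy, moves the barrier, counted from the separated molecules, by 0.9 kcal/mol: the two values count as about the same. Beside that, going from the gas phase to the SMD (solvation model based on density) continuum model of toluene at B3LYP-D3(BJ)/def2-SVP, in electronic energy, raises the barrier, counted from the separated molecules, by 1.8 kcal/mol.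

Where does the step lead? The step has a reaction energy of -25.7 kcal/mol at ωB97M-V/def2-TZVP//B3LYP-D3(BJ)/def2-SVP in the gas phase, in electronic energy, between the minima at the two ends of the path. The path has a reaction energy of -21.1 kcal/mol at B3LYP-D3(BJ)/def2-SVP in the gas phase, in electronic energy, between the minima at the two ends of the path. The two sides have a reaction energy of -32.1 kcal/mol at ωB97M-V/def2-TZVP//B3LYP-D3(BJ)/def2-SVP in the gas phase, in electronic energy, between the separate, relaxed molecules of the two sides. The blind forecast of -22.0 kcal/mol for the reaction energy in electronic energy between the separate, relaxed molecules of the two sides at ωB97M-V/def2-TZVP//B3LYP-D3(BJ)/def2-SVP in the gas phase proved 10.1 kcal/mol too high.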